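When someone quotes the barrier of a step, which number is that, and how many different numbers can one saddle point carry?

Take `COc1cc[n:1]cc1.C1CC[CH:4]([Br:5])C1>>COc1cc[n+:1]([CH:4]2CCCC2)cc1.[Br-:5]` and look at the atoms that react. N1 is the nitrogen of a six-membered ring, with two ring carbons as its only neighbours, and a methoxy group sits on the ring carbon opposite it. C4 belongs to a five-membered ring; it bears one hydrogen and Br5, and its other two neighbours are ring carbons. In the product, N1 carries a positive formal charge and has C4 as a substituent, while Br5 stands alone as an anion. N1-C4 forms and C4-Br5 breaks. The step drawn here, read from left to right, is a Menshutkin-type alkylation of an azine at nitrogen by an alkyl halide.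

How high is the climb from the two separated molecules? And how far does that height depend on what we choose to count, on the method, and on the surroundings?

We need one convention to begin with. What follows is electronic energy at ωB97M-V/def2-TZVP on geometries from B3LYP-D3(BJ)/ma-def2-SVP (with p functions on hydrogen) in a conductor-like polarizable continuum model of acetonitrile wherever nothing else is named, with each barrier counted from the separated molecules; the geometries were optimised in that medium too. On that footing the step has a barrier of 15.9 kcal/mol in electronic energy above the separated molecules at ωB97M-V/def2-TZVP//B3LYP-D3(BJ)/ma-def2-SVP (with p functions on hydrogen) in a conductor-like polarizable continuum model of acetonitrile.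

Now let us change the kind of energy, one move at a time. Zero-point energy comes first, and the step then has a barrier of 15.6 kcal/mol in electronic energy with zero-point energy above the separated molecules at ωB97M-V/def2-TZVP//B3LYP-D3(BJ)/ma-def2-SVP (with p functions on hydrogen) in a conductor-like polarizable continuum model of acetonitrile. Enthalpy is next, with a barrier of 16.1 kcal/mol in enthalpy above the separated molecules at ωB97M-V/def2-TZVP//B3LYP-D3(BJ)/ma-def2-SVP (with p functions on hydrogen) in a conductor-like polarizable continuum model of acetonitrile. Free energy follows, where the calculation gives a barrier of 26.3 kcal/mol in free energy (harmonic, 1 atm) above the separated molecules at ωB97M-V/def2-TZVP//B3LYP-D3(BJ)/ma-def2-SVP (with p functions on hydrogen) in a conductor-like polarizable continuum model of acetonitrile.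

That number treats every vibration as harmonic, and there is another way to handle the soft ones. The treatment of low modes after Grimme gives each vibration an entropy lying between that of a harmonic oscillator and that of a free rotor, closer to the rotor the softer the vibration, while zero-point energy and enthalpy stay harmonic. With that treatment the step carries a barrier of 28.2 kcal/mol in free energy (low modes after Grimme, 1 atm) above the separated molecules at ωB97M-V/def2-TZVP//B3LYP-D3(BJ)/ma-def2-SVP (with p functions on hydrogen) in a conductor-like polarizable continuum model of acetonitrile.

The standard state is the remaining choice. In the harmonic treatment, the other standard state gives a barrier of 24.4 kcal/mol in free energy (harmonic, 1 M) above the separated molecules at ωB97M-V/def2-TZVP//B3LYP-D3(BJ)/ma-def2-SVP (with p functions on hydrogen) in a conductor-like polarizable continuum model of acetonitrile. With low modes after Grimme, it gives a barrier of 26.3 kcal/mol in free energy (low modes after Grimme, 1 M) above the separated molecules at ωB97M-V/def2-TZVP//B3LYP-D3(BJ)/ma-def2-SVP (with p functions on hydrogen) in a conductor-like polarizable continuum model of acetonitrile.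

Next, keep the structures as they are and change the method. The barrier in electronic energy above the separated molecules in a conductor-like polarizable continuum model of acetonitrile, always with the saddle point and the minima on both sides as optimised at B3LYP-D3(BJ)/ma-def2-SVP (with p functions on hydrogen), comes to 10.1 kcal/mol at B3LYP-D3(BJ)/ma-def2-SVP (with p functions on hydrogen), 17.0 kcal/mol at M06-2X/def2-TZVP, 15.8 kcal/mol at ωB97X-D/def2-TZVP and 15.9 kcal/mol at ωB97M-V/def2-TZVP.

What does the surrounding continuum do to the barrier, taken three ways? Going from the gas phase to a conductor-like polarizable continuum model of dichloromethane at B3LYP-D3(BJ)/ma-def2-SVP (with p functions on hydrogen), both on the geometries optimised in a conductor-like polarizable continuum model of acetonitrile, in electronic energy, lowers the barrier, counted from the separated molecules, by 6.2 kcal/mol. Next, going from the gas phase to a conductor-like polarizable continuum model of acetonitrile at B3LYP-D3(BJ)/ma-def2-SVP (with p functions on hydrogen), both on the geometries optimised in a conductor-like polarizable continuum model of acetonitrile, in electronic energy, lowers the barrier, counted from the separated molecules, by 7.0 kcal/mol. Lastly, going from the gas phase to a conductor-like polarizable continuum model of water at B3LYP-D3(BJ)/ma-def2-SVP (with p functions on hydrogen), both on the geometries optimised in a conductor-like polarizable continuum model of acetonitrile, in electronic energy, lowers the barrier, counted from the separated molecules, by 7.2 kcal/mol.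

And where does the step lead? The step shows a -24.4 kcal/mol reaction energy in electronic energy between the minima at the two ends of the path at B3LYP-D3(BJ)/ma-def2-SVP (with p functions on hydrogen) in a conductor-like polarizable continuum model of acetonitrile. The step has a -21.0 kcal/mol reaction energy in electronic energy between the minima at the two ends of the path at ωB97M-V/def2-TZVP//B3LYP-D3(BJ)/ma-def2-SVP (with p functions on hydrogen) in a conductor-like polarizable continuum model of acetonitrile.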